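`CC(C)O[C:3](=[CH2:8])[CH2:9][O:6][C:1](C(F)(F)F)=[NH:4]`

The ring in which the bonds change holds six atoms, N4, C1, O6, C9, C3 and C8, and the reaction as drawn is `CC(C)O[C:3](=[CH2:8])[CH2:9][O:6][C:1](C(F)(F)F)=[NH:4]>>CC(C)O[C:3]([CH2:8][NH:4][C:1](C(F)(F)F)=[O:6])=[CH2:9]`. As drawn, from left to right, this step is a [3,3]-sigmatropic rearrangement of an allylic imidate to an amide (the Overman type). In the reactant, O6 joins C9 to C1, and C1 carries the trifluoromethyl group and a double bond to N4. On the other side of the ring, C3 carries the isopropoxy group and a double bond to C8. Across the ring, N4-C8 forms and O6-C9 breaks. In the same step, C1-O6 rises to a double bond and N4-C1 drops to a single bond, while C9-C3 rises to a double bond and C3-C8 drops to a single bond. At the saddle point, the six ring atoms lie roughly as in the chair form of cyclohexane.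

One saddle point can carry several barriers, all correct. How high does it lie above the reactant? In which kind of energy is that height quoted, and from which starting point is it counted? Throughout, the level is ωB97M-V/def2-TZVP//B3LYP-D3(BJ)/def2-SVP in the gas phase, the energies are given in electronic energy and a barrier is counted from the reactant at its lowest located minimum, unless something else is named.

Bare electronic energy comes first, and the calculation gives a barrier of 40.7 kcal/mol above the reactant at its lowest located minimum, in electronic energy at ωB97M-V/def2-TZVP//B3LYP-D3(BJ)/def2-SVP in the gas phase. Zero-point energy is the next term to enter, and with it the saddle point has a barrier of 39.2 kcal/mol above the reactant at its lowest located minimum, in electronic energy with zero-point energy at ωB97M-V/def2-TZVP//B3LYP-D3(BJ)/def2-SVP in the gas phase. Then comes enthalpy, with a barrier of 38.8 kcal/mol above the reactant at its lowest located minimum, in enthalpy at ωB97M-V/def2-TZVP//B3LYP-D3(BJ)/def2-SVP in the gas phase. Free energy is the next kind, and the harmonic treatment yields a barrier of 41.0 kcal/mol above the reactant at its lowest located minimum, in free energy (harmonic, 1 atm) at ωB97M-V/def2-TZVP//B3LYP-D3(BJ)/def2-SVP in the gas phase.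

Low modes can be handled in another way. The treatment after Grimme gives each vibration an entropy between that of a harmonic oscillator and that of a free rotor, closer to the rotor the softer the vibration, and it leaves zero-point energy and enthalpy harmonic. With that treatment the climb comes out as a barrier of 40.1 kcal/mol above the reactant at its lowest located minimum, in free energy (low modes after Grimme, 1 atm) at ωB97M-V/def2-TZVP//B3LYP-D3(BJ)/def2-SVP in the gas phase.

The standard state is the last term in the series. At the other standard state, the harmonic treatment has a barrier of 41.0 kcal/mol above the reactant at its lowest located minimum, in free energy (harmonic, 1 M) at ωB97M-V/def2-TZVP//B3LYP-D3(BJ)/def2-SVP in the gas phase. The treatment after Grimme, at that same standard state, has a barrier of 40.1 kcal/mol above the reactant at its lowest located minimum, in free energy (low modes after Grimme, 1 M) at ωB97M-V/def2-TZVP//B3LYP-D3(BJ)/def2-SVP in the gas phase.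

From where is the barrier counted? The reactant is one molecule, and the values so far start from it at its lowest located minimum. The minimum at the reactant end of the path is a starting point of its own, and from it the saddle point stands at a barrier of 40.7 kcal/mol above the minimum at the reactant end of the path, in electronic energy at ωB97M-V/def2-TZVP//B3LYP-D3(BJ)/def2-SVP in the gas phase.

Where does the step lead? The step shows a reaction energy that comes to -14.9 kcal/mol between the minima at the two ends of the path, in electronic energy at ωB97M-V/def2-TZVP//B3LYP-D3(BJ)/def2-SVP in the gas phase. It also shows a reaction energy that comes to -16.9 kcal/mol between the minima at the two ends of the path, in electronic energy at B3LYP-D3(BJ)/def2-SVP in the gas phase.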